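Start with the bromo member as drawn: `Br[c:5]1o[cH:1][cH:3][cH:7]1.N#Cc1cccc([CH:2]=[O:9])c1>>N#Cc1cccc([C@@H:2]2[C@@H:1]3O[C@@:5](Br)([CH:7]=[CH:3]3)[O:9]2)c1`. The furan `Br[c:5]1[cH:7][cH:3][cH:1]o1` carries bromine on C5, one of the two ring carbons bonded to the ring oxygen, and the other such carbon, C1, carries a hydrogen. C7 stands next to C5, C3 stands next to C1, and C3 and C7 are bonded to each other, each with its hydrogen. The aldehyde `N#Cc1cccc([CH:2]=[O:9])c1` has its reacting carbon C2 bonded to a hydrogen, to O9 and to an aryl ring. The cyano group sits on that ring, meta to the ring carbon that holds C2.

Which bonds change? In every member two bonds form, C1-C2 and C5-O9, and the aldehyde adds across the two ring carbons that flank the furan oxygen. As drawn, C3-C7 rises to a double bond, C1-C3 drops to a single bond, C7-C5 drops to a single bond and C2-O9 drops to a single bond. At the transition state the reacting atoms C1, C2, O9, C5, C7 and C3 form a ring of six atoms in all four members. The product `N#Cc1cccc([C@H:2]2[O:9][C@:5]3(Br)[CH:7]=[CH:3][C@H:1]2O3)c1` is a bridged bicycle. The furan oxygen stays bonded to C1 and C5, and C5 now bears the bromine, both oxygens and C7.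

What differs from member to member? The group on C5, the carbon that takes up O9, and nothing else. The methoxy member has the furan `CO[c:5]1[cH:7][cH:3][cH:1]o1`, with oxygen on C5, and the methylthio member has the furan `CS[c:5]1[cH:7][cH:3][cH:1]o1`, with sulfur on C5. Both of these atoms carry a methyl group and form a pair as drawn. The ethyl member has the furan `CC[c:5]1[cH:7][cH:3][cH:1]o1`, with a carbon on C5, and the bromo member has the halogen atom itself there. In each case the group sits directly on a reacting atom, while C1, at the other new bond, is alike in all four.

What order of barriers would one expect from these drawings? The forecaster reasoned that the aldehyde would draw electrons from the furan, and that the group on C5 would control how high the furan's filled pi level lay. The forecaster pictured positive character gathering at C5 as the carbon-carbon bond formed ahead of the carbon-oxygen bond. The forecaster judged the methoxy group the strongest pi donor, so its barrier should be the lowest of the four. The forecaster argued that this group would also reduce the stabilization of the furan ring that had to be given up. The methylthio member should come second, with its sulfur lone pair expected to donate somewhat less well than oxygen. The ethyl group was expected to donate weakly, which would leave its barrier moderately above those two. The bromo group was expected to withdraw electrons and to disfavour that positive character, so its barrier should be the highest.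

How high are the barriers in the calculation? Unless something else is named, an energy here is an electronic energy at ωB97M-V/def2-TZVP on geometries from B3LYP-D3(BJ)/def2-SVP in the gas phase and a barrier is counted from the separated molecules. The members are compared by their exo transition states, and the endo ones are left out. As to the four barriers, the blind forecast that the barriers would rise in the order the methoxy member, the methylthio member, the ethyl member and the bromo member holds as far as the calculation tells them apart: in rising order of the barrier in electronic energy above the separated molecules at ωB97M-V/def2-TZVP//B3LYP-D3(BJ)/def2-SVP in the gas phase: the methoxy member, 14.7 kcal/mol; the ethyl member, 20.5 kcal/mol, and the methylthio member, 20.9 kcal/mol, about the same; the bromo member, 23.5 kcal/mol. Between them the series covers a range of 8.8 kcal/mol between the lowest and the highest value of the barrier in electronic energy above the separated molecules at ωB97M-V/def2-TZVP//B3LYP-D3(BJ)/def2-SVP in the gas phase in the series.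

How do the products compare with the separated molecules? In rising order of the reaction energy in electronic energy between the separate, relaxed molecules of the two sides at ωB97M-V/def2-TZVP//B3LYP-D3(BJ)/def2-SVP in the gas phase: the methoxy member, -4.7 kcal/mol; the ethyl member, 0.1 kcal/mol, and the bromo member, 1.0 kcal/mol, about the same; the methylthio member, 2.2 kcal/mol.

Where on the path does the transition state stand? By bond order is meant the Wiberg bond order in the IAO basis, by charge the IAO charge, at B3LYP-D3(BJ)/def2-SVP. The transition state is central in all four members. The forming bonds come next. On average the two forming bonds stand at 50% of their change in bond order at the transition state of the methoxy member, while on average the two forming bonds stand at 55% of their change in bond order at the transition state of the methylthio member. On average the two forming bonds stand at 53% of their change in bond order at the transition state of the bromo member, and on average the two forming bonds stand at 53% of their change in bond order at the transition state of the ethyl member.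

Which of the two new bonds, C1-C2 or C5-O9, has come further? At the transition state of the methoxy member, C5-O9 is less advanced than C1-C2, and at the transition state of the bromo member, C5-O9 is less advanced than C1-C2. At the transition state of the ethyl member, C1-C2 is further along than C5-O9, and C1-C2 is further along than C5-O9 at the transition state of the methylthio member.

How evenly do the two bonds change? In rising order of the synchronicity at the transition state: the methoxy member, 0.66, and the methylthio member, 0.71, about the same; the bromo member, 0.79, and the ethyl member, 0.81, about the same.

How long is the forming C5-O9 bond at the transition state? In rising order of the length of C5-O9 at the transition state: the bromo member, 1.97 Å, and the ethyl member, 1.97 Å, about the same; the methylthio member, 2.04 Å; the methoxy member, 2.08 Å. Does that distance go along with the barrier? Among the four members, in every pair that differs in both, the lower barrier in electronic energy above the separated molecules at ωB97M-V/def2-TZVP//B3LYP-D3(BJ)/def2-SVP in the gas phase goes with the longer C5-O9 distance at the transition state; in one further pair the barrier differs though that distance does not.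

Now the charges at the transition state, starting with the aldehyde oxygen O9. The optimised structures have -0.48 e on O9 at the transition state of the bromo member, -0.50 e on O9 at the transition state of the ethyl member and -0.52 e on O9 at the transition state of the methylthio member. The methoxy member has -0.55 e on O9 at the transition state of the methoxy member.

What do the two carbons of the other new bond carry? The methoxy member has 0.03 e on C1 and 0.13 e on C2. The bromo member has 0.04 e on C1 at the transition state of the bromo member and 0.12 e on C2.

The atom that bears the varied group is C5. In rising order of the charge on C5 at the transition state: the methylthio member, 0.18 e; the bromo member, 0.22 e; the ethyl member, 0.33 e; the methoxy member, 0.49 e. Does the charge on C5 go along with the barrier? Among the four members, in four of the five pairs that differ in both, the lower barrier in electronic energy above the separated molecules at ωB97M-V/def2-TZVP//B3LYP-D3(BJ)/def2-SVP in the gas phase goes with the more positive charge on C5 at the transition state, in the other one with the less positive.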